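In `CS/[CH:1]=[CH:4]/[CH:8]=[CH2:7].C[C:3]#[C:5]C#N>>CS[C@@H:1]1[CH:4]=[CH:8][CH2:7][C:3](C)=[C:5]1C#N`, the open chain of the diene `[CH2:7]=[CH:8]/[CH:4]=[CH:1]/SC` runs C1, C4, C8, C7. A methylthio group sits on C1, one end of that chain, while C7, the other end, is a methylene end. The alkyne `C[C:3]#[C:5]C#N` has a methyl group on C3 and a cyano group on C5. Reading the drawn product, C7-C3 and C1-C5 are the two new bonds, so a six-membered ring closes, with the methylthio group still on C1 and the cyano group still on C5. As drawn, C8-C4 rises to a double bond, C7-C8 and C4-C1 each drop to a single bond, and C3-C5 drops to a double bond. The step drawn here, read from left to right, is a Diels-Alder reaction with an alkyne as the dienophile.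

The saddle point was located at B3LYP-D3(BJ)/def2-SVP, and there the reacting atoms form a ring of six atoms. The minima on both sides come from the same optimisation level. Each further level in this discussion is a single point on those geometries. How high is the barrier at the level of the geometry, and what is the reaction energy? What do two further levels give for each, and how far do their barriers stand from the reference?

Unless the sentence names something else, read every energy as electronic energy at B3LYP-D3(BJ)/def2-SVP in the gas phase and every barrier as measured from the separated molecules. For the climb to the saddle point, the calculation gives a barrier of 12.3 kcal/mol in electronic energy above the separated molecules at B3LYP-D3(BJ)/def2-SVP in the gas phase. The overall change from left to right comes out as a -63.0 kcal/mol reaction energy in electronic energy between the separate, relaxed molecules of the two sides at B3LYP-D3(BJ)/def2-SVP in the gas phase.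

Consider next M06-2X/6-311+G(d,p), where single points on those geometries yield a barrier of 18.0 kcal/mol in electronic energy above the separated molecules at M06-2X/6-311+G(d,p)//B3LYP-D3(BJ)/def2-SVP in the gas phase. For the overall change, the same geometries have a -62.9 kcal/mol reaction energy in electronic energy between the separate, relaxed molecules of the two sides at M06-2X/6-311+G(d,p)//B3LYP-D3(BJ)/def2-SVP in the gas phase. Set against the geometry's own level, with B3LYP-D3(BJ)/def2-SVP as the reference, M06-2X/6-311+G(d,p)//B3LYP-D3(BJ)/def2-SVP gives a barrier, counted from the separated molecules, that is 5.7 kcal/mol higher, in electronic energy in the gas phase.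

The remaining level is PBE0-D3(BJ)/def2-SVP, and its single points on those geometries yield a barrier of 11.0 kcal/mol in electronic energy above the separated molecules at PBE0-D3(BJ)/def2-SVP//B3LYP-D3(BJ)/def2-SVP in the gas phase. The overall change on the same geometries stands at a -72.7 kcal/mol reaction energy in electronic energy between the separate, relaxed molecules of the two sides at PBE0-D3(BJ)/def2-SVP//B3LYP-D3(BJ)/def2-SVP in the gas phase. Here too the shift can be stated directly: with B3LYP-D3(BJ)/def2-SVP as the reference, PBE0-D3(BJ)/def2-SVP//B3LYP-D3(BJ)/def2-SVP gives a barrier, counted from the separated molecules, that is 1.3 kcal/mol lower, in electronic energy in the gas phase.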